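Student: In the addition of `[CH:3]#[N+:7][O-:2]` to `COC(=O)[C:1]1=[CH:4]CCCC1=O`, where on the path does the transition state lie, and how far have the two new bonds come there?

Tutor: Start with the ring of atoms in which the bonds change. It has five members: C3, N7 and O2 from the small partner, C1 and C4 from the cyclic enone. With labels the two reactants are `[CH:3]#[N+:7][O-:2]` and `COC(=O)[C:1]1=[CH:4]CCCC1=O`, and the product is `COC(=O)[C@@:1]12C(=O)CCC[C@@H:4]1[O:2][N:7]=[CH:3]2`.

Read the connections off these drawings. In the small partner C3 is joined to N7 and N7 to O2; N7 carries the formal positive charge and O2 the negative one. In the enone C1 bears the methyl ester group and is also joined to the ring ketone carbon, while C4 carries one hydrogen and continues into the methylene chain. Two bonds form: C3-C1 closes at the carbon with the ester group, and O2-C4 closes at the carbon with the hydrogen. C1-C4 drops to a single bond, and C3-N7 drops from a triple to a double bond. In the product a five-membered ring of C1, C3, N7, O2 and C4 shares the C1-C4 edge with the six-membered carbocycle.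

That leaves the questions. How long are the two forming bonds at the points of the path? How high is the energy there? Where does the transition state lie? And how does one new bond stand against the other at that place?

Two conventions are needed for the walk along the path. On the bonds, by bond order is meant the Wiberg bond order in the IAO basis, by charge the IAO charge. On the energies, barriers are counted from the complex of the two partners; unless something else is named they are given in electronic energy, in the gas phase, at B3LYP-D3(BJ)/def2-SVP.

Look now at the reactant end, at the two gaps that must close, one from C3 to C1 and one from O2 to C4. In the calculation, 3% into the stretch of the path in which the bonds change, the electronic energy at B3LYP-D3(BJ)/def2-SVP in the gas phase stands at 8.2 kcal/mol above the complex of the two partners; C3-C1 is 2.62 Å long (bond order 0.04), O2-C4 is 2.50 Å long (0.07).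

Next comes the top of the profile. As for its place, the transition state lies at 36% of the stretch of the path in which the bonds change. Judged by how far the bond changes have come, the transition state is early. On the comparison of the two new bonds at that place, O2-C4 and C3-C1 are about equally far along at the transition state. For the form of the profile, the path has a single stage.

Then move on past the top and look at the same two distances and their bond orders again. The computed path shows that 51% into the stretch of the path in which the bonds change, the electronic energy at B3LYP-D3(BJ)/def2-SVP in the gas phase stands at 12.8 kcal/mol above the complex of the two partners; C3-C1 is 2.03 Å long (bond order 0.48), O2-C4 is 2.09 Å long (0.42).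

What remains is the height of the climb itself. The path's own level yields a barrier of 15.7 kcal/mol in electronic energy above the complex of the two partners at B3LYP-D3(BJ)/def2-SVP in the gas phase. A second energy evaluation on the same geometry yields a barrier of 17.2 kcal/mol in electronic energy above the complex of the two partners at ωB97M-V/def2-TZVP//B3LYP-D3(BJ)/def2-SVP in the gas phase.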